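`COCc1cccc([C:9]#[N+:7][S-:5])c1.Br[C:8]#[CH:4]`

On the dipole, C9 carries a benzene ring with a methoxymethyl group in the meta position. Beside C9 stands N7 with a formal positive charge, and the chain ends in S5 with a formal negative charge. On the other partner, C8 bears the bromine and C4 bears a hydrogen. Drawn in full, the step is `COCc1cccc([C:9]#[N+:7][S-:5])c1.Br[C:8]#[CH:4]>>COCc1cccc(-[c:9]2[n:7][s:5][c:8](Br)[cH:4]2)c1`. As drawn, from left to right, this step is a 1,3-dipolar cycloaddition of a nitrile sulfide to an alkyne. The new bonds are C9-C4 and S5-C8. The product holds a five-membered ring, with the aryl group on the ring carbon next to nitrogen and the bromine on the ring carbon next to sulfur.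

The forecaster reasoned that a dipole with a weak nitrogen-sulfur bond and large soft frontier orbitals should add fast. The forecaster thought the methoxymethyl group would be a spectator. It reasoned that the aryl ring would stabilise the dipole a little and slightly raise the barrier. The forecaster expected the bromoalkyne to be a slightly better dipolarophile than acetylene. The forecaster concluded that the barrier should lie below those of the more familiar nitrile oxides. The reaction energy should be negative since two weak pi bonds and the high-energy dipole would give way to two sigma bonds and a new aromatic ring.

Several numbers can stand for the barrier of this one saddle point, and a convention has to come first. Here, unless something else is named, an energy here is an electronic energy at ωB97M-V/def2-TZVP on geometries from B3LYP-D3(BJ)/def2-SVP in the gas phase, and a barrier is counted from the separated molecules. The calculation arrives at an 11.9 kcal/mol barrier in electronic energy above the separated molecules at ωB97M-V/def2-TZVP//B3LYP-D3(BJ)/def2-SVP in the gas phase. The blind forecast of 9.0 kcal/mol for the barrier in electronic energy above the separated molecules at ωB97M-V/def2-TZVP//B3LYP-D3(BJ)/def2-SVP in the gas phase lies 2.9 kcal/mol under the calculated value.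

The same geometries can carry other functionals and basis sets. Side by side, the barrier in electronic energy above the separated molecules in the gas phase, always with the saddle point and the minima on both sides as optimised at B3LYP-D3(BJ)/def2-SVP, comes to 7.9 kcal/mol at B3LYP-D3(BJ)/def2-SVP, 14.9 kcal/mol at B3LYP/6-31G(d), 9.9 kcal/mol at B3LYP-D3(BJ)/def2-TZVP, 9.3 kcal/mol at PBE0-D3(BJ)/def2-TZVP and 11.9 kcal/mol at ωB97M-V/def2-TZVP. Each of these can also be set against the level of the geometries. In electronic energy in the gas phase, the change from B3LYP-D3(BJ)/def2-SVP to B3LYP/6-31G(d)//B3LYP-D3(BJ)/def2-SVP raises the barrier, counted from the separated molecules, by 7.0 kcal/mol. With the triple-zeta basis, in electronic energy in the gas phase, the change from B3LYP-D3(BJ)/def2-SVP to B3LYP-D3(BJ)/def2-TZVP//B3LYP-D3(BJ)/def2-SVP raises the barrier, counted from the separated molecules, by 2.0 kcal/mol. For the remaining hybrid functional, in electronic energy in the gas phase, the change from B3LYP-D3(BJ)/def2-SVP to PBE0-D3(BJ)/def2-TZVP//B3LYP-D3(BJ)/def2-SVP raises the barrier, counted from the separated molecules, by 1.4 kcal/mol.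

A continuum around the molecules comes last. For the first solvent, going from the gas phase to a conductor-like polarizable continuum model of acetonitrile at B3LYP-D3(BJ)/def2-SVP, in electronic energy, raises the barrier, counted from the separated molecules, by 2.1 kcal/mol, and going from the gas phase to the SMD (solvation model based on density) continuum model of acetonitrile at B3LYP-D3(BJ)/def2-SVP, in electronic energy, raises the barrier, counted from the separated molecules, by 1.6 kcal/mol. For the second, going from the gas phase to a conductor-like polarizable continuum model of toluene at B3LYP-D3(BJ)/def2-SVP, in electronic energy, raises the barrier, counted from the separated molecules, by 1.1 kcal/mol, and going from the gas phase to the SMD (solvation model based on density) continuum model of toluene at B3LYP-D3(BJ)/def2-SVP, in electronic energy, raises the barrier, counted from the separated molecules, by 1.4 kcal/mol.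

The path leads on to the ring. Its two ends show a reaction energy of -84.7 kcal/mol in electronic energy between the minima at the two ends of the path at ωB97M-V/def2-TZVP//B3LYP-D3(BJ)/def2-SVP in the gas phase. The same ends also show a reaction energy of -75.9 kcal/mol in electronic energy between the minima at the two ends of the path at B3LYP-D3(BJ)/def2-SVP in the gas phase. The separate molecules show a reaction energy of -90.6 kcal/mol in electronic energy between the separate, relaxed molecules of the two sides at ωB97M-V/def2-TZVP//B3LYP-D3(BJ)/def2-SVP in the gas phase. The blind forecast of -61.0 kcal/mol for the reaction energy in electronic energy between the separate, relaxed molecules of the two sides at ωB97M-V/def2-TZVP//B3LYP-D3(BJ)/def2-SVP in the gas phase lies 29.6 kcal/mol over the calculated value.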